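The question is how far along its path the saddle point of this step lies, and where that position stands among the steps of its class.

At the reactant end of the path, before any bond has started to change, the molecule is a single open chain with a furan ring at one end, `c1coc(/[CH:9]=[CH:5]/[CH:4]=[CH:1]/COC[CH:3]=[CH2:7])c1`, and the other end of the path is the fused bicyclic compound `c1coc([C@@H:9]2[CH2:7][C@H:3]3COC[C@@H:1]3[CH:4]=[CH:5]2)c1`.

As drawn, from left to right, this step is an intramolecular Diels-Alder reaction.

Reading the reactant atom by atom gives the two reacting parts. The diene runs over C9, C5, C4 and C1, with a double bond between C9 and C5, a second double bond between C4 and C1, and a single bond between C5 and C4. The alkene is a terminal vinyl group, with C3 doubly bonded to the methylene end C7. Both parts belong to the same chain: a tether of three atoms, a methylene group, the ether oxygen and a second methylene group, joins C1 to C3.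

The groups at the reacting atoms are these. C9 bears a hydrogen and the furan ring, attached through the ring carbon next to the ring oxygen. C1 bears a hydrogen and the tether, and C3 bears a hydrogen and the other end of the tether. C5 and C4 each carry a hydrogen and no other group. C7 carries two hydrogens.

Two bonds form in this step. C1-C3 forms between the two tethered carbons, and C9-C7 forms between the furan-bearing end of the diene and the methylene end of the alkene. Three bonds drop to a single bond: C3-C7, C1-C4 and C5-C9. C4-C5 rises to a double bond. Nothing breaks outright, and the furan ring is drawn the same on both sides.

The product has a ring of six carbons, made up of C9, C7, C3, C1, C4 and C5, with its double bond between C4 and C5. Fused to it at C1-C3 is a ring of five atoms, which holds the ether oxygen between the two methylene groups of the former tether. As drawn, C9, C3 and C1 are stereocentres. C9 still carries the furan ring, and C7 is now a ring methylene group.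

At B3LYP-D3(BJ)/def2-SVP in the gas phase: electronic energies, counted from the minimum at the reactant end of the path; a bond's progress is the share made of its change in Wiberg bond order between the path's two ends.

The barrier comes to 17.4 kcal/mol, the reaction energy to -32.0 kcal/mol.

The saddle point in numbers: C1-C3 2.10 Å (bond order 0.40) and C9-C7 2.34 Å (bond order 0.33).

The 166 steps of its class, computed alike, have a median of 35% for how far the two forming bonds have come at the saddle point, and eight of ten lie between 33% and 38%; here it is 37% on the mean: this step lies at the upper edge of that span, within a point of its end.

Up to a reaction energy of -36.3 kcal/mol, their median, these steps make up the more downhill half, with saddle points at a median of 34%; the other half at 37%: in this class the bonds have come less far at the saddle points of the more downhill steps; this step is of the less downhill half.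

Three classes, computed alike and ordered by their median reaction energies, each with that median and, behind it, the median of how far the bonds have come at its saddle points: this step's class, 166 steps: -36.3 kcal/mol, 35%; a six-electron ring closure of a dienylketene to a cyclohexa-2,4-dienone, 94 steps: -28.2 kcal/mol, 28%; a loss of dihydrogen from a five-membered ring (a 1,4-elimination across the ring), 128 steps: +10.1 kcal/mol, 47%.

In this step's class the bonds have come within 3 points of the class's median in eight of ten or more of the steps: so much to allow for on a next step of the class; less far the more downhill that next step is.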